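`C/[N:5]=[N+:4](\C)[N-:8]C(=O)C(F)(F)F.N#CC[CH:2]=[CH2:7]`

What changes in this cycloaddition when the methyl group on C2 of the alkene becomes a cyanomethyl group?

Start with which groups sit where. Take the cyanomethyl member as drawn, `C/[N:5]=[N+:4](\C)[N-:8]C(=O)C(F)(F)F.N#CC[CH:2]=[CH2:7]>>C[N:5]1[N:4](C)[N:8](C(=O)C(F)(F)F)[CH2:7][C@H:2]1CC#N`, and the methyl member, `C/[N:5]=[N+:4](\C)[N-:8]C(=O)C(F)(F)F.C[CH:2]=[CH2:7]>>C[N:5]1[N:4](C)[N:8](C(=O)C(F)(F)F)[CH2:7][C@@H:2]1C`. The nitrogen partner `C/[N:5]=[N+:4](\C)[N-:8]C(=O)C(F)(F)F` is the same in both, with a methyl group on N5, a methyl group on N4 and a trifluoroacetyl group on N8. C7 is a bare methylene end in both alkenes. The one change stands on C2, an atom that gains a bond to N5. Two new bonds must form, N5-C2 and N8-C7, and C2-C7 and N4-N5 each drop to a single bond. The drawn product has a ring of five atoms: N5, N4, N8, C7 and C2.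

From these structures the forecaster reasoned that the difference would come from electronics. The forecaster reasoned that a methyl group would push density onto the carbon that N5 would have to attack. A cyanomethyl group should withdraw inductively and lower both frontier orbitals of the alkene. That should make C2 a better partner for N5. The forecaster judged this second effect the stronger one. The forecaster expected the cyanomethyl member to have the lower barrier, and it guessed how wide the gap would be.

Energies are given in electronic energy at ωB97M-V/def2-TZVP//B3LYP-D3(BJ)/def2-SVP in the gas phase, unless something else is named, and a barrier is counted from the separated molecules. The blind forecast that the cyanomethyl member would have the lower barrier holds: the barrier in electronic energy above the separated molecules at ωB97M-V/def2-TZVP//B3LYP-D3(BJ)/def2-SVP in the gas phase for the methyl member, 10.8 kcal/mol, is higher than that for the cyanomethyl member, 8.8 kcal/mol. On the width of the gap, the blind forecast of 1.5 kcal/mol for the gap by which the cyanomethyl member would lie below the other, both barriers taken in electronic energy above the separated molecules at ωB97M-V/def2-TZVP//B3LYP-D3(BJ)/def2-SVP in the gas phase, came out 0.5 kcal/mol too small, which counts as a hit. Set side by side, the barrier in electronic energy above the separated molecules at ωB97M-V/def2-TZVP//B3LYP-D3(BJ)/def2-SVP in the gas phase of the cyanomethyl member lies 2.0 kcal/mol below that of the methyl member.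

Now look inside the two transition states. The varied group stands on C2, and the bond to ask about next is N5-C2, then N8-C7. By bond order is meant the Wiberg bond order in the IAO basis, by charge the IAO charge, at B3LYP-D3(BJ)/def2-SVP. The two members are about the same in the share of its change in bond order that N5-C2 has made, the share of its change in bond order that N8-C7 has made, the charge on N5, the charge on N8, the charge on C2 and the charge on C7, all at the transition state. At the transition state of the cyanomethyl member, N5-C2 and N8-C7 are about equally far along. Turning to the other member, N5-C2 and N8-C7 are about equally far along at the transition state of the methyl member. As for the place on the path, the transition state is early in both members.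

The step ends in the saturated ring, and the reaction energy in electronic energy between the separate, relaxed molecules of the two sides at ωB97M-V/def2-TZVP//B3LYP-D3(BJ)/def2-SVP in the gas phase for the cyanomethyl member, -47.1 kcal/mol, is lower than that for the methyl member, -45.6 kcal/mol. For the geometries' own level, the barrier in electronic energy above the separated molecules at B3LYP-D3(BJ)/def2-SVP in the gas phase for the cyanomethyl member, 1.3 kcal/mol, is lower than that for the methyl member, 3.8 kcal/mol.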